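`O=Cc1cccc([C:3]#[N+:7][S-:5])c1.CO[CH:4]=[CH2:6]>>CO[C@H:4]1[C:3](c2cccc(C=O)c2)=[N:7][S:5][CH2:6]1`

`O=Cc1cccc([C:3]#[N+:7][S-:5])c1.C[CH:4]=[CH2:6]>>C[C@H:4]1[C:3](c2cccc(C=O)c2)=[N:7][S:5][CH2:6]1`

The two reactions shown share their class: either one, taken from left to right as drawn, is a 1,3-dipolar cycloaddition of a nitrile sulfide to an alkene.

What stays the same in both reactions is the nitrile sulfide `O=Cc1cccc([C:3]#[N+:7][S-:5])c1`: a benzene ring carrying an aldehyde group and, meta to it, the chain C3, N7, S5, with C3 triple-bonded to N7, a formal positive charge on N7 and a formal negative charge on S5. On the left-hand side of the methoxy member it is paired with methoxyethene, `[CH2:6]=[CH:4]OC`, and on the left-hand side of the methyl member with propene, `[CH2:6]=[CH:4]C`. Each of these two alkenes has the double bond C4-C6, with C6 as a methylene end. On the right-hand side of each reaction stands a single molecule with a five-membered ring: `CO[C@@H:4]1[CH2:6][S:5][N:7]=[C:3]1c1cccc(C=O)c1` for the methoxy member and `C[C@@H:4]1[CH2:6][S:5][N:7]=[C:3]1c1cccc(C=O)c1` for the methyl member. The ring runs from C3 to N7, S5, C6, C4 and back to C3. In both members, C3-C4 and S5-C6 are new bonds. C3-N7 drops from a triple to a double bond, and C4-C6 drops to a single bond. The formal charges on N7 and S5 are gone from the drawing.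

The one group that is changed sits on C4: a methoxy group, joined through its oxygen, in the methoxy member, and a methyl group in the methyl member. On the left-hand side, C4 is an alkene carbon bearing this group. On the right-hand side, the group is on the same atom, now a ring carbon bonded to C3 and C6.

A reaction energy is, for both members, the difference between the separate, relaxed molecules of the two sides, left-hand side subtracted from right-hand side; the same structures, those optimised at B3LYP-D3(BJ)/def2-SVP, are used at both levels; lower means more negative or less positive, and a lower member is named only where the two differ by more than 1.0 kcal/mol; only the level changes; the reaction energies stay electronic and in the gas phase.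

The reaction energies at B3LYP-D3(BJ)/def2-SVP are -41.1 kcal/mol (the methoxy member) and -45.8 kcal/mol (the methyl member); the methyl member's reaction energy is the lower of the two, by 4.7 kcal/mol.

At B3LYP-D3(BJ)/def2-TZVP the reaction energy of the methoxy member is -37.7 kcal/mol and that of the methyl member -42.5 kcal/mol; the difference comes to 4.8 kcal/mol, and the lower value belongs to the methyl member.

Subtracting the methoxy member's reaction energy from the methyl member's gives the energy of a formal exchange: the methyl member's reaction forwards, the methoxy member's backwards.

The shifts from B3LYP-D3(BJ)/def2-SVP to B3LYP-D3(BJ)/def2-TZVP are +3.4 kcal/mol (the methoxy member) and +3.3 kcal/mol (the methyl member); with its sign, the difference is -4.7 kcal/mol before and -4.8 kcal/mol after the change, 0.1 kcal/mol apart.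

In this class, where 1,131 pairs of 621 reactions are counted, by size, reaction energies shift by 3.6 kcal/mol in the median and differences change by 0.5 kcal/mol; eight in ten differences change by no more than 1.1 kcal/mol; 879 pairs can be ranked at B3LYP-D3(BJ)/def2-SVP, and at B3LYP-D3(BJ)/def2-TZVP the ranking is unchanged in 820, reversed in none and lost, as too close, in 59; this pair was itself counted.

On a further pair from this class, the difference at B3LYP-D3(BJ)/def2-SVP serves as the estimate at B3LYP-D3(BJ)/def2-TZVP, to within 1.1 kcal/mol eight times out of ten; the lower member stays the lower in 820 of 879 pairs that can be ranked; for a single reaction energy the median shift is 3.6 kcal/mol, two times the difference's 0.5 kcal/mol or more; the accuracy of either level is not what these counts test.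

This pair: a change of 0.1 kcal/mol in the difference, within the 1.1 kcal/mol that covers eight pairs in ten; the methyl member stays the lower member, at B3LYP-D3(BJ)/def2-SVP and at B3LYP-D3(BJ)/def2-TZVP.

How often such an estimate holds was counted on some computed cases of the class; for further cases it may hold less often.

The reaction energies are better taken from ωB97M-V/def2-TZVP, which on the same geometries gives -49.0 kcal/mol for the methoxy member and -53.8 kcal/mol for the methyl member.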